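In `C1CC1[C:1]#[CH:2].C[S:3][OH:9]>>C[S@@:3]([C:1](C1CC1)=[CH2:2])=[O:9]`, the bonds to be made are C2-H9 and C1-S3, and the bond to be broken is O9-H9. The step drawn here, read from left to right, is a syn addition of a sulfenic acid to an alkyne over five centres, giving the vinyl sulfoxide.

What are the two molecules on the left? One is ethynylcyclopropane, `[CH:2]#[C:1]C1CC1`, a terminal alkyne: C2 carries one hydrogen, and C1 carries a three-membered carbon ring. The other is methanesulfenic acid, `C[S:3][OH:9]`: S3 carries a methyl group and O9, and O9 carries H9.

What stands on the right? A single molecule, the vinyl sulfoxide `C=C(C1CC1)[S@](C)=O`.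

What has changed at the reacting atoms? H9 passes from O9 to C2, which now carries two hydrogens. C1 carries S3, the ring and C2, and C2-C1 is drawn as a double bond where the alkyne has a triple one.

What has changed at sulfur? The sulfur-oxygen bond, single in the acid, is drawn double in the product, O9 carries no hydrogen, and S3 is drawn as a stereocentre.

The energies are electronic, in the gas phase; a reaction energy is the difference between the separate, relaxed molecules of the two sides; both levels are run on one set of geometries, from B3LYP-D3(BJ)/def2-SVP.

From B3LYP-D3(BJ)/def2-SVP to ωB97M-V/def2-TZVP this step's reaction energy goes from -26.2 kcal/mol to -31.1 kcal/mol, a shift of -4.9 kcal/mol.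

Over 339 counted steps of this class, the median shift is -4.4 kcal/mol, with eight of ten between -5.1 kcal/mol and -2.8 kcal/mol; among those counted, this step lies inside that span.

As to a further step of the class, take 4.4 kcal/mol off its reaction energy at B3LYP-D3(BJ)/def2-SVP to estimate the one at ωB97M-V/def2-TZVP, allowing 1.6 kcal/mol, that span's farthest reach from its median; that margin is on the change of level alone.

Worked on this step, -26.2 kcal/mol less 4.4 kcal/mol makes -30.6 kcal/mol; the value computed at ωB97M-V/def2-TZVP is -31.1 kcal/mol, a gap of 0.5 kcal/mol, inside the margin; without the median shift the two values lie 4.9 kcal/mol apart.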